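The bonds to make and break go by the atom labels in `O=[C:6]([CH:2]=[N+:5]=[N-:8])[CH2:7]C(F)F>>[N:8]#[N:5].O=[C:6]=[CH:2][CH2:7]C(F)F`. The step drawn here, read from left to right, is a Wolff rearrangement. The reactant `[N-:8]=[N+:5]=[CH:2][C:6](=O)[CH2:7]C(F)F` is a diazo ketone: C6 is the carbonyl carbon, with the oxygen on it, and it holds C2 on one side and C7 on the other. C2 carries one hydrogen and the diazo group, N5 with a formal plus charge and N8 with a formal minus charge. C7 is a methylene carbon that bears the difluoromethyl group. The product side has two molecules: the nitrogen molecule `[N:8]#[N:5]`, made of N5 and N8, and the ketene `O=[C:6]=[CH:2][CH2:7]C(F)F`. C2-N5 breaks, and N5 and N8 leave as the nitrogen molecule, with N5-N8 drawn as a triple bond. C7-C6 breaks and C7-C2 forms: C7 passes from C6 to C2. C6-C2 rises to a double bond, and C6 is left bonded to C2 and the oxygen. The geometries come from B3LYP-D3(BJ)/def2-SVP and stay the same at both levels; the energies are electronic, in the gas phase; by reaction energy is meant the difference between the separate, relaxed molecules of the two sides. The reaction energy of this step is -22.7 kcal/mol at B3LYP-D3(BJ)/def2-SVP, -33.7 kcal/mol at ωB97M-V/def2-TZVP; that is a shift of -11.0 kcal/mol. Over 110 counted steps of this class, the shift has a median of -11.2 kcal/mol, eight of ten from -12.1 kcal/mol to -10.9 kcal/mol; this step, one of those counted, lies inside that span. As to a further step of the class, take 11.2 kcal/mol off the value at B3LYP-D3(BJ)/def2-SVP, and the result estimates its reaction energy at ωB97M-V/def2-TZVP, with a margin of 0.9 kcal/mol, as far as that span reaches from the median; what the margin covers is the shift's spread among the counted steps, not the error of either level. For this step the rule yields -22.7 kcal/mol less 11.2 kcal/mol, that is -33.9 kcal/mol, where ωB97M-V/def2-TZVP gives -33.7 kcal/mol, 0.2 kcal/mol away, inside the margin.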